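`Clc1cccc(/[N:1]=[CH:9]/[CH:7]=[N+:3]=[N-:6])c1`

What changes, atom by atom, when this open chain becomes the ring on the right?

Start with the drawing, where a chlorophenyl ring sits on N1 and one hydrogen sits on each of C9 and C7: `Clc1cccc(/[N:1]=[CH:9]/[CH:7]=[N+:3]=[N-:6])c1>>Clc1cccc(-[n:1]2[n:6][n:3][cH:7][cH:9]2)c1`. The step drawn here, read from left to right, is a ring closure of an alpha-diazoimine to a 1,2,3-triazole.

On the left stands a neutral open chain. The chlorine stands meta to the ring carbon that bears N1. N1 is an imine nitrogen, joined by a double bond to C9. C9 is bonded to C7, and C7 carries the diazo group: a double bond from C7 to N3 and a double bond from N3 to N6, with a formal positive charge on N3 and a formal negative charge on the terminal N6. On the right stands a neutral five-membered ring of N1, N6, N3, C7 and C9, with the chlorophenyl ring on N1. The new bond is N1-N6, which joins the imine nitrogen to the terminal nitrogen of the diazo group and closes the ring. No bond between two atoms is gone. Written with alternating single and double bonds in the ring, N1-C9 and C7-N3 each drop to a single bond and C9-C7 rises to a double bond. The formal charges on N3 and N6 are absent from the product.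

All energies are electronic energies in the gas phase; one set of geometries, optimised at B3LYP-D3(BJ)/def2-SVP, serves both levels; a reaction energy is the difference between the reactant and the product, each at its lowest located minimum. This step's reaction energy is -17.4 kcal/mol at B3LYP-D3(BJ)/def2-SVP and -22.1 kcal/mol at ωB97M-V/def2-TZVP: the reaction energy shifts by -4.7 kcal/mol. Within the class, over 92 counted steps, shifts run from -5.7 kcal/mol to -3.9 kcal/mol in eight cases of ten, with a median of -4.5 kcal/mol; this step is among those counted and lies inside that span. Given a further step of the class, the estimate of the reaction energy at ωB97M-V/def2-TZVP is the value at B3LYP-D3(BJ)/def2-SVP less 4.5 kcal/mol, allowing 1.2 kcal/mol (how far that span reaches from its median); the margin is on the shift between the two levels alone, not on how accurate either level is. On this step: -17.4 kcal/mol less 4.5 kcal/mol gives -21.9 kcal/mol, where ωB97M-V/def2-TZVP gives -22.1 kcal/mol; the two values lie 0.2 kcal/mol apart, inside the margin.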